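`CCC[C:9]#[N+:7][S-:3].c1cncc([C:5]#[CH:6])c1`

Start with what sits on the reacting atoms. C9 carries the propyl group and is triple-bonded to N7, which carries S3, with the positive charge drawn on N7 and the negative charge on S3. In the alkyne, C5 carries the pyridine ring, and C6 carries only a hydrogen. The reaction as drawn is `CCC[C:9]#[N+:7][S-:3].c1cncc([C:5]#[CH:6])c1>>CCC[c:9]1[n:7][s:3][cH:6][c:5]1-c1cccnc1`. C9-C5 and S3-C6 are the new bonds, so the chain and the alkyne close into one ring.

As drawn, from left to right, this step is a 1,3-dipolar cycloaddition of a nitrile sulfide to an alkyne.

The forecaster reasoned that the dipole would need little distortion on the way to the saddle point. It thought the conjugation of the pyridine ring would help as well. The forecaster expected the step to release energy since two sigma bonds would replace two pi bonds. It reasoned that the unstable dipole would be consumed and that an aromatic ring would be gained. The forecaster thought the weak sulfur-carbon bond would trim that release.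

To put a figure on the climb, barriers are counted from the separated molecules; unless something else is named they are given in electronic energy, in the gas phase, at ωB97M-V/def2-TZVP//B3LYP-D3(BJ)/def2-SVP. The calculation arrives at a barrier of 10.0 kcal/mol in electronic energy above the separated molecules at ωB97M-V/def2-TZVP//B3LYP-D3(BJ)/def2-SVP in the gas phase. The blind forecast of 14.0 kcal/mol for the barrier in electronic energy above the separated molecules at ωB97M-V/def2-TZVP//B3LYP-D3(BJ)/def2-SVP in the gas phase lies 4.0 kcal/mol over the calculated value.

That count starts from two molecules apart from each other. From the other starting point, the step needs a barrier of 16.6 kcal/mol in electronic energy above the complex of the two partners at ωB97M-V/def2-TZVP//B3LYP-D3(BJ)/def2-SVP in the gas phase. The distance between the two zeros can be read on the method used for the geometries. Counted from the complex of the two partners the barrier in electronic energy at B3LYP-D3(BJ)/def2-SVP in the gas phase is 8.7 kcal/mol higher than counted from the separated molecules. Keep basis-set superposition in mind: with a double-zeta basis, partners that sit close use each other's basis functions, so the complex and the saddle point both come out a few kcal/mol too low relative to the separated molecules.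

Now keep the geometries and change the method. On the geometries optimised at B3LYP-D3(BJ)/def2-SVP, the saddle point's and those of the minima on both sides, the barrier in electronic energy above the separated molecules in the gas phase comes to 5.5 kcal/mol at B3LYP-D3(BJ)/def2-SVP, 7.9 kcal/mol at B3LYP-D3(BJ)/def2-TZVP, 10.5 kcal/mol at M06-2X/6-31G(d), 11.6 kcal/mol at ωB97X-D/def2-TZVP and 10.0 kcal/mol at ωB97M-V/def2-TZVP. For the first swap, going from B3LYP-D3(BJ)/def2-SVP to B3LYP-D3(BJ)/def2-TZVP//B3LYP-D3(BJ)/def2-SVP, in electronic energy in the gas phase, raises the barrier, counted from the separated molecules, by 2.4 kcal/mol. For the second, going from B3LYP-D3(BJ)/def2-SVP to M06-2X/6-31G(d)//B3LYP-D3(BJ)/def2-SVP, in electronic energy in the gas phase, raises the barrier, counted from the separated molecules, by 5.0 kcal/mol. For the third, going from B3LYP-D3(BJ)/def2-SVP to ωB97X-D/def2-TZVP//B3LYP-D3(BJ)/def2-SVP, in electronic energy in the gas phase, raises the barrier, counted from the separated molecules, by 6.1 kcal/mol.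

Solvent comes in last. Going from the gas phase to a conductor-like polarizable continuum model of toluene at B3LYP-D3(BJ)/def2-SVP, in electronic energy, raises the barrier, counted from the separated molecules, by 2.2 kcal/mol, and going from the gas phase to the SMD (solvation model based on density) continuum model of toluene at B3LYP-D3(BJ)/def2-SVP, in electronic energy, raises the barrier, counted from the separated molecules, by 3.4 kcal/mol. On the same footing, going from the gas phase to a conductor-like polarizable continuum model of acetonitrile at B3LYP-D3(BJ)/def2-SVP, in electronic energy, raises the barrier, counted from the separated molecules, by 4.2 kcal/mol, and going from the gas phase to the SMD (solvation model based on density) continuum model of acetonitrile at B3LYP-D3(BJ)/def2-SVP, in electronic energy, raises the barrier, counted from the separated molecules, by 4.7 kcal/mol.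

That leaves where the step leads. The path ends with a -77.6 kcal/mol reaction energy in electronic energy between the minima at the two ends of the path at ωB97M-V/def2-TZVP//B3LYP-D3(BJ)/def2-SVP in the gas phase. The geometry's own method has a -69.7 kcal/mol reaction energy in electronic energy between the minima at the two ends of the path at B3LYP-D3(BJ)/def2-SVP in the gas phase. The separate molecules give a -84.4 kcal/mol reaction energy in electronic energy between the separate, relaxed molecules of the two sides at ωB97M-V/def2-TZVP//B3LYP-D3(BJ)/def2-SVP in the gas phase. On the overall energy change, the blind forecast of -62.0 kcal/mol for the reaction energy in electronic energy between the separate, relaxed molecules of the two sides at ωB97M-V/def2-TZVP//B3LYP-D3(BJ)/def2-SVP in the gas phase lies 22.4 kcal/mol over the calculated value.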